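Structures first: `C[N+:1](=[CH2:6])[N-:8]C(=O)C(F)(F)F.[CH2:3]=[CH2:4]>>C[N:1]1[CH2:6][CH2:3][CH2:4][N:8]1C(=O)C(F)(F)F`. On the left I see a methylene end, C6, double-bonded to N1. N1 carries a methyl group and a formal positive charge. N1 is also bonded to N8, and N8 carries a formal negative charge. N8 bears a carbonyl group, and that carbonyl carbon holds a trifluoromethyl group. So the reacting nitrogen end has an acyl group right beside it, and the reacting carbon end has only hydrogens. On the right I see two methylene carbons, C3 and C4, joined by a double bond. Both carry only hydrogens.

The step drawn here, read from left to right, is a 1,3-dipolar cycloaddition of an azomethine imine to an alkene.

Now I count the changes. The labels pair C6 with C3 and N8 with C4. So two bonds form: C6-C3 and N8-C4. C6-N1 drops to a single bond. C3-C4 drops to a single bond as well. In the drawn product N1 and N8 carry no formal charge. The methyl group stays on N1, and the carbonyl group stays on N8. The drawn product holds a five-membered ring. I walk round it: N1, C6, C3, C4, N8, and back to N1. That settles the drawing.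

I want numbers now, so I fix two conventions. Bond orders are Wiberg bond orders in the IAO basis. Energies are given in electronic energy at B3LYP-D3(BJ)/def2-SVP in the gas phase and a barrier is counted from the complex of the two partners, unless something else is named.

The atoms I watch along the path are C6, C3, N8 and C4. In the computed path, the point at 26% of the stretch of the path in which the bonds change has an electronic energy at B3LYP-D3(BJ)/def2-SVP in the gas phase of 4.7 kcal/mol above the complex of the two partners, with 2.42 Å for C6-C3 (bond order 0.20), 2.42 Å for N8-C4 (0.16). I hold that point and move on.

Where does the transition state lie? The transition state is reached at 38% of the stretch of the path in which the bonds change. How high is the barrier? The path has a barrier of 5.7 kcal/mol at B3LYP-D3(BJ)/def2-SVP in the gas phase, in electronic energy, above the complex of the two partners. Beside it stands a barrier of 9.7 kcal/mol at ωB97M-V/def2-TZVP//B3LYP-D3(BJ)/def2-SVP in the gas phase, in electronic energy, above the complex of the two partners. How far have C6-C3 and N8-C4 come at the transition state? At the transition state the two forming bonds stand, on average, at 29% of their change in bond order; under 40% counts as early and over 60% as late, so it is early; the per cent of the stretch measures something else, the place on the way. Along the path the bonds change in one stage.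

I go on to C6 and C3, and to N8 and C4, once more. In the calculation, the point at 96% of the stretch of the path in which the bonds change has an electronic energy at B3LYP-D3(BJ)/def2-SVP in the gas phase of 30.7 kcal/mol below the complex of the two partners, with 1.56 Å for C6-C3 (bond order 0.97), 1.69 Å for N8-C4 (0.85). The point at 96% of that stretch is not the path's end: its energy stands 11.8 kcal/mol above the minimum at the product end of the path. The step as a whole has a -42.5 kcal/mol reaction energy at B3LYP-D3(BJ)/def2-SVP in the gas phase, in electronic energy, between the minima at the two ends of the path.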